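`C[S@+:4]([CH2-:8])[CH2:5][CH:3](c1ccco1)c1ccco1`

Which groups stand on the reacting atoms? Sulfur S4 carries three carbons as drawn: a methyl group, the carbanion carbon C8 and the methylene C5. S4 bears a formal positive charge and C8 a formal negative one. C5 is bonded to C3, and C3 bears the hydrogen H3 and two identical groups. The 2-furyl member shows the whole change as drawn: `C[S@+:4]([CH2-:8])[CH2:5][CH:3](c1ccco1)c1ccco1>>C[S:4][CH3:8].c1coc([C:3](c2ccco2)=[CH2:5])c1`.

What happens to these atoms? Every member goes through the same drawn change. H3-C8 forms, H3-C3 breaks and C5-S4 breaks, while C3-C5 rises to a double bond. Two molecules come out: the sulfide `CSC` and an alkene, here `[CH2:5]=[C:3](c1ccco1)c1ccco1`. The sulfide is the same in every member, and the alkene carries the pair of groups from C3. In the 2-furyl member and the cyanomethyl member the reacting atoms form a ring of five atoms at the transition state.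

What differs between the members, and how close does it sit to the reacting atoms? Only the pair of groups on C3 differs, and C3 is the very carbon that gives up H3 and becomes one end of the new double bond. The five reactants are `[CH2-:8][S@@+:4](C)[CH2:5][CH:3](c1ccco1)c1ccco1` for 2-furyl, `[CH2-:8][S@@+:4](C)[CH2:5][CH:3](CC#N)CC#N` for cyanomethyl, `[CH2-:8][S@+:4](C)[CH2:5][CH:3](C1CC1)C1CC1` for cyclopropyl, `[CH2-:8][S@+:4](C)[CH2:5][CH:3](c1ccoc1)c1ccoc1` for 3-furyl and `[CH2-:8][S@@+:4](C)[CH2:5][CH:3](CC)CC` for ethyl. Two members put a furan ring on C3 through a ring carbon. In 2-furyl that ring carbon is bonded to the ring oxygen, and in 3-furyl it is one atom removed from the oxygen. Cyclopropyl puts a carbon of a three-membered ring on C3. Ethyl and cyanomethyl both put a methylene on C3, and that methylene carries a methyl group in ethyl and a cyano group in cyanomethyl.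

What would the structures lead one to expect? From the structures alone, the barrier should follow how well the groups on C3 make H3 acidic. The forecaster reasoned that these groups would have to stabilize the negative charge building on C3 as the proton moves, and that conjugation with the forming double bond would help secondarily. Groups draining charge from C3 should lower the barrier, and plain alkyl groups pushing electron density should raise it. The forecaster expected that the 2-furyl member would come lowest, with its ring drawing on C3 most strongly and conjugating best. The forecaster thought that the 3-furyl ring would do the same more weakly and come next. The forecaster argued that the cyano group would have no direct conjugation with C3 but would still acidify H3 by induction through the methylene, and that this member would come third. The cyclopropyl rings were thought to offer some conjugation with the forming alkene, and that member would stand above cyanomethyl and below ethyl. The forecaster judged that ethyl groups would only release electrons, and that ethyl would have the highest barrier.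

How high are the barriers? The setting, unless another is named: electronic energy, ωB97M-V/def2-TZVP//B3LYP-D3(BJ)/def2-SVP, the gas phase, with a barrier measured from the reactant at its lowest located minimum. The blind forecast that the barriers would rise in the order the 2-furyl member, the 3-furyl member, the cyanomethyl member, the cyclopropyl member and the ethyl member holds as far as the calculation tells them apart: in rising order of the barrier in electronic energy above the reactant at its lowest located minimum at ωB97M-V/def2-TZVP//B3LYP-D3(BJ)/def2-SVP in the gas phase: the 2-furyl member, 9.6 kcal/mol; the 3-furyl member, 14.0 kcal/mol; the cyanomethyl member, 15.4 kcal/mol; the ethyl member, 19.8 kcal/mol, and the cyclopropyl member, 20.0 kcal/mol, about the same. The spread over the five members is a range of 10.4 kcal/mol between the lowest and the highest value of the barrier in electronic energy above the reactant at its lowest located minimum at ωB97M-V/def2-TZVP//B3LYP-D3(BJ)/def2-SVP in the gas phase in the series. Beside it stands a range of 6.9 kcal/mol between the lowest and the highest value of the barrier in electronic energy above the reactant at its lowest located minimum at B3LYP-D3(BJ)/def2-SVP in the gas phase in the series.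

What else changes from member to member? The first quantity to look at is the energy of the whole reaction, from the reactant to the two separate molecules. In rising order of the reaction energy in electronic energy between the separate, relaxed molecules of the two sides at ωB97M-V/def2-TZVP//B3LYP-D3(BJ)/def2-SVP in the gas phase: the 2-furyl member, -35.6 kcal/mol; the 3-furyl member, -33.7 kcal/mol; the ethyl member, -30.0 kcal/mol; the cyclopropyl member, -28.6 kcal/mol; the cyanomethyl member, -26.7 kcal/mol. Does the reaction energy go along with the barrier here? Among the five members, in seven of the nine pairs that differ in both, the lower barrier in electronic energy above the reactant at its lowest located minimum at ωB97M-V/def2-TZVP//B3LYP-D3(BJ)/def2-SVP in the gas phase goes with the lower reaction energy between the separate, relaxed molecules of the two sides, in the other two with the higher.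

The next quantity is the charge on the atoms at the transition state. Charges are IAO charges and bond orders are Wiberg bond orders in the IAO basis, at B3LYP-D3(BJ)/def2-SVP. For the two furyl members the calculation has a charge of -0.15 e on C3 at the transition state of the 2-furyl member and a charge of -0.13 e on C3 at the transition state of the 3-furyl member. The other three members come with a charge of -0.09 e on C3 at the transition state of the cyanomethyl member, a charge of -0.10 e on C3 at the transition state of the ethyl member and a charge of -0.10 e on C3 at the transition state of the cyclopropyl member. Does the charge on C3 go along with the barrier? Among the five members, in every pair that differs in both, the lower barrier in electronic energy above the reactant at its lowest located minimum at ωB97M-V/def2-TZVP//B3LYP-D3(BJ)/def2-SVP in the gas phase goes with the more negative charge on C3 at the transition state; in three further pairs the barrier differs though that charge does not.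

Sulfur is the next atom to look at, and the two furyl members bring a charge of 0.57 e on S4 at the transition state of the 2-furyl member and a charge of 0.53 e on S4 at the transition state of the 3-furyl member. Beside them stand a charge of 0.49 e on S4 at the transition state of the cyanomethyl member, a charge of 0.48 e on S4 at the transition state of the ethyl member and a charge of 0.46 e on S4 at the transition state of the cyclopropyl member. And the charge on S4, how does it stand beside the barrier? Among the five members, in every pair that differs in both, the lower barrier in electronic energy above the reactant at its lowest located minimum at ωB97M-V/def2-TZVP//B3LYP-D3(BJ)/def2-SVP in the gas phase goes with the more positive charge on S4 at the transition state; in one further pair the barrier differs though that charge does not.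

The bonds themselves come next. The transition state is early in all five members. The three forming and breaking bonds have made 26% of their change in bond order on average at the transition state of the 2-furyl member, and the three forming and breaking bonds have made 30% of their change in bond order on average at the transition state of the 3-furyl member. For the cyanomethyl group, the three forming and breaking bonds have made 30% of their change in bond order on average at the transition state of the cyanomethyl member, and the three forming and breaking bonds have made 34% of their change in bond order on average at the transition state of the ethyl member. The three forming and breaking bonds have made 37% of their change in bond order on average at the transition state of the cyclopropyl member.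

How evenly do the three bonds change? In rising order of the synchronicity at the transition state: the cyclopropyl member, 0.83, and the ethyl member, 0.83, about the same; the 2-furyl member, 0.90; the cyanomethyl member, 0.97, and the 3-furyl member, 0.98, about the same. H3-C8, H3-C3 and C5-S4 are about equally far along at the transition state of the cyanomethyl member. C5-S4 and H3-C8 are about equally far along at the transition state of the 3-furyl member. C5-S4 is further along than H3-C3 at the transition state of the cyclopropyl member, and C5-S4 is further along than H3-C3 at the transition state of the ethyl member.

And the distance from H3 to C8, the bond that forms? In rising order of the length of H3-C8 at the transition state: the cyanomethyl member, 1.62 Å; the 2-furyl member, 1.66 Å, and the cyclopropyl member, 1.66 Å, and the 3-furyl member, 1.67 Å, and the ethyl member, 1.69 Å, about the same. H3-C8 at the transition state of the cyanomethyl member, 1.62 Å, is longer than H3-C3, 1.25 Å.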